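Notes to self on this step: `CC(=O)O[C:2]([CH:9]=[CH2:1])=[CH2:4].C[C:5](C(=O)C(F)(F)F)=[CH2:7]>>CC(=O)O[C:2]1=[CH:9][CH2:1][CH2:7][C@:5](C)(C(=O)C(F)(F)F)[CH2:4]1`. The forecaster thought that the ester oxygen on C2 would push electron density toward the remote end C1 (a mistake, as it pushes density toward C4), and that the trifluoroacetyl group on C5 would draw density away from C7.

The step drawn here, read from left to right, is a Diels-Alder reaction. Partner A is `[CH2:1]=[CH:9][C:2](=[CH2:4])OC(C)=O`, which bears C1, C2, C4 and C9, and partner B is `[CH2:7]=[C:5](C)C(=O)C(F)(F)F`, which bears C5 and C7. Reading the drawing: C1 and C4 are the two methylene ends of partner A, C7 is the methylene end of partner B, and C5 carries a methyl group and the trifluoroacetyl group. Two bonds form, C1-C7 and C4-C5, and the product is a six-membered ring. C1-C9, C2-C4 and C7-C5 each drops to a single bond, and C9-C2 rises to a double bond.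

From the mistaken premise that C1 is the electron-rich end, the forecaster reasoned that C1 and C7 would be the most polarised pair of atoms, and that this bond should be well advanced at the saddle point. C4-C5 was expected to stay long and lag considerably, since C5 would be turning into a quaternary carbon flanked by two groups and, on the same premise, the electronic match there would be weaker. The forecaster argued that the supposed polarised pairing should pull the barrier down. The methyl group on C5 was thought to offset part of that by getting in the way of C4-C5 and by making C7 a poorer electrophile. The forecaster reasoned that the barrier would come from weighing these effects against each other. The bonds should still be long and partner A should be hardly distorted, so the forecaster concluded that the transition state would lie early.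

Now the calculation. The path runs in one stage. The optimised structure has a C1-C7 distance of 2.01 Å at the transition state. The forecast of 2.10 Å for C1-C7 proved 0.09 Å too long, which counts as a hit. The other new bond shows a C4-C5 distance of 2.68 Å. The forecast of 2.60 Å for C4-C5 proved 0.08 Å too short, which counts as a hit. For comparison, the finished ring has a C1-C7 distance of 1.54 Å at the product end of the path and a C4-C5 distance of 1.56 Å.

For how far things have moved, by bond order is meant the Wiberg bond order in the IAO basis, by charge the IAO charge, at B3LYP-D3(BJ)/def2-SVP. The two new bonds carry a C1-C7 bond order of 0.49 at the transition state and a C4-C5 bond order of 0.17. Within partner A, the saddle point has a C9-C2 bond order of 1.29, a C1-C9 bond order of 1.44 and a C2-C4 bond order of 1.55. Partner B shows a C7-C5 bond order of 1.39. C1-C7 stands at 49% of its change in bond order, and C4-C5 stands at 18% of its change in bond order. The two forming bonds have made 33% of their change in bond order on average. The calculation adds a synchronicity of 0.54 at the transition state. At the transition state, C4-C5 is less advanced than C1-C7. The blind forecast that the transition state would be early holds: this is an early transition state.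

Between the two molecules, partner A has given up 0.15 e of charge at the transition state, and partner B has taken up 0.15 e of charge at the transition state.

On to energies, where unless something else is named, barriers are counted from the separated molecules and given in electronic energy, in the gas phase, at ωB97X-D/def2-TZVP//B3LYP-D3(BJ)/def2-SVP. The saddle point costs 17.6 kcal/mol of electronic energy to distort partner A into its transition-state shape at B3LYP-D3(BJ)/def2-SVP in the gas phase. At this level, partner A is more distorted than the forecaster expected. The other molecule needs 12.8 kcal/mol of electronic energy to distort partner B into its transition-state shape at B3LYP-D3(BJ)/def2-SVP in the gas phase. Against those two costs stands an electronic interaction energy of -23.8 kcal/mol between the two distorted partners at the transition state at B3LYP-D3(BJ)/def2-SVP in the gas phase. The step as a whole comes out at a -46.1 kcal/mol reaction energy at ωB97X-D/def2-TZVP//B3LYP-D3(BJ)/def2-SVP in the gas phase, in electronic energy, between the separate, relaxed molecules of the two sides. For the climb itself, the first figure is a 6.5 kcal/mol barrier at B3LYP-D3(BJ)/def2-SVP in the gas phase, in electronic energy, above the separated molecules. The second figure is a 16.3 kcal/mol barrier at ωB97X-D/def2-TZVP//B3LYP-D3(BJ)/def2-SVP in the gas phase, in electronic energy, above the separated molecules. The blind forecast of 14.0 kcal/mol for the barrier in electronic energy above the separated molecules at ωB97X-D/def2-TZVP//B3LYP-D3(BJ)/def2-SVP in the gas phase proved 2.3 kcal/mol too low.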